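The bonds to be made and broken can be read from `N[C:4](=O)[CH:7]1[CH2:3][CH:5]1O>>N[C:4](=O)[CH2:3]/[CH:7]=[CH:5]/O`. C3-C4 forms, while C5-C3 and C7-C4 break, and C5-C7 rises to a double bond. The reactant `N[C:4](=O)[CH:7]1[CH2:3][CH:5]1O` holds a three-membered ring of C3, C5 and C7. C7 carries the amide carbon C4, C5 carries the hydroxyl group, and C3 is the methylene carbon of the ring. The product `N[C:4](=O)[CH2:3]/[CH:7]=[CH:5]/O` has no ring: C4 is bonded to C3, C3 to C7, and C7 to C5, which still bears the hydroxyl group. C3 therefore exchanges its bond to C5 for a bond to C4, and C4 exchanges its bond to C7 for a bond to C3, so the amide group ends up on C3 and the ring is gone. C5 and C7 stay bonded to each other throughout. The drawings leave open how high the path climbs, where on it the transition state lies, and in what sequence the bonds change.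

Two conventions apply from here on. Barriers are counted from the minimum at the reactant end of the path; unless something else is named they are given in electronic energy, in the gas phase, at B3LYP-D3(BJ)/def2-SVP. By bond order is meant the Wiberg bond order in the IAO basis, by charge the IAO charge. The pair to watch along the path is C3 and C4, with the bonds C5-C3 and C7-C4 beside it. 2% into the stretch of the path in which the bonds change, the electronic energy at B3LYP-D3(BJ)/def2-SVP in the gas phase stands at 33.7 kcal/mol above the minimum at the reactant end of the path; C3-C4 is 2.13 Å long (bond order 0.11), C5-C3 is 1.63 Å long (0.90), C7-C4 is 1.47 Å long (1.00).

Where does the transition state lie? The transition state comes at 46% of the stretch of the path in which the bonds change. How far have the bond changes come there? Judged by how far the bond changes have come at the transition state, 49% on average (under 40% early, over 60% late), the transition state is central; the per cent of the stretch says where it lies on the way, which is another measure. How high is that saddle point? The calculation gives a barrier of 78.7 kcal/mol in electronic energy above the minimum at the reactant end of the path at B3LYP-D3(BJ)/def2-SVP in the gas phase. Beside it stands a barrier of 77.3 kcal/mol in electronic energy above the minimum at the reactant end of the path at ωB97M-V/def2-TZVP//B3LYP-D3(BJ)/def2-SVP in the gas phase.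

Do the three bonds C3-C4, C5-C3 and C7-C4 change together or one after the other? Along the path C5-C3 changes before C7-C4, and along the path C7-C4 lags behind C3-C4. At what point of the stretch is each of them half changed? C3-C4 is half changed at 35% of the stretch of the path in which the bonds change, C5-C3 is half changed at 40% of that stretch, and C7-C4 is half changed at 71% of that stretch. The path has a single stage.

The same three bonds, C3-C4, C5-C3 and C7-C4, are the ones to read at the next point. 50% into the stretch of the path in which the bonds change, the electronic energy at B3LYP-D3(BJ)/def2-SVP in the gas phase stands at 78.4 kcal/mol above the minimum at the reactant end of the path; C3-C4 is 1.62 Å long (bond order 0.74), C5-C3 is 2.11 Å long (0.35), C7-C4 is 1.56 Å long (0.79). The point at 50% of that stretch is not the path's end: its energy stands 91.0 kcal/mol above the minimum at the product end of the path. The step as a whole has a -12.6 kcal/mol reaction energy in electronic energy between the minima at the two ends of the path at B3LYP-D3(BJ)/def2-SVP in the gas phase.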